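`c1ccccc1C[C@H](S)C(N[C@@H]1C(N2[C@H](CC[CH:9]2)OCC1)=O)=O.O=C([CH:1]=[CH2:5])OC`

How far apart do C9 and C5 stand at the transition state? I write the step down: `c1ccccc1C[C@H](S)C(N[C@@H]1C(N2[C@H](CC[CH:9]2)OCC1)=O)=O.O=C([CH:1]=[CH2:5])OC>>[C@@H](Cc1ccccc1)(S)C(=O)N[C@@H]1C(N2[C@@H](OCC1)CC[C@H:9]2[CH2:5][CH:1]C(=O)OC)=O`. The change drawn is an addition of a carbon radical to an alkene that carries an acceptor group.

I take the substrate now. It has a five-membered ring fused to a seven-membered ring, and the two rings share a carbon-nitrogen bond. The radical carbon is C9. It carries one hydrogen and is bonded to the ring nitrogen, and that nitrogen also bears a carbonyl group. Now the methyl acrylate. C1 bears the ester group, and C5 is the methylene end.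

I list the changes. C9-C5 forms. C5-C1 becomes single. The drawing shows no bond that breaks. In the product, C1 is the radical carbon, right beside the ester group. That gives me three questions. How long is C9-C5 at the saddle? How much has C5-C1 stretched there? How large is the barrier?

I take the new bond. The saddle point has C9-C5 at 2.26 Å in the transition structure. The product has C9-C5 measuring 1.55 Å at the product end of the path. Now the alkene bond. I put three pictures side by side: C5-C1 measuring 1.33 Å at the path's reactant end, C5-C1 measuring 1.36 Å at the saddle point and C5-C1 measuring 1.48 Å in the path's last minimum.

Now I need an energy, and values are gas-phase electronic energy, counted from the two partners' complex. The geometries and energies were computed with a neural network potential named OrbMol v2. The computation shows a barrier of 4.4 kcal/mol. Where does the step finish? The computed balance is a reaction energy that comes to -22.0 kcal/mol from the first minimum to the last. One arrangement and conformer of the partners was followed, and a lower one is not ruled out. The potential approximates ωB97M-V with def2-TZVPD.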